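I start with what is drawn: `CC(C)[N:2]=[N+:4]=[N-:3]` and `CCO[C:9](C)=[CH2:7]`. In the azide, N2 carries the isopropyl group. N4 is the middle nitrogen, with the formal plus charge. N3 is the terminal nitrogen, with the formal minus charge and no substituent. In the alkene, C9 carries the ethoxy group and a methyl group. C7 is a bare methylene end, double bonded to C9.

The two ends of the azide can meet the two alkene carbons in two ways. I write both down. One path is substituted carbon at substituted nitrogen: `CC(C)[N:2]=[N+:4]=[N-:3].CCO[C:9](C)=[CH2:7]>>CCO[C@:9]1(C)[N:2](C(C)C)[N:4]=[N:3][CH2:7]1`. Here N2-C9 forms and N3-C7 forms. The other path is substituted carbon at terminal nitrogen: `CC(C)[N:2]=[N+:4]=[N-:3].CCO[C:9](C)=[CH2:7]>>CCO[C@@:9]1(C)[N:3]=[N:4][N:2](C(C)C)[CH2:7]1`. Here N2-C7 forms and N3-C9 forms. Two bonds form on each path. The reacting atoms form a ring of five atoms in both cases. In both products the carbon-carbon double bond drops to a single bond, and N2-N4 drops to a single bond.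

Which pairing should the structures favour? The forecaster reasoned that the oxygen lone pair would push density through the double bond onto C7. It reasoned that C9 would be the electron poor end that stabilizes positive charge. The forecaster thought that N3 would most readily accept electrons and that N2 would donate them. It expected that orbitals and charges would both pair C7 with N3 and C9 with N2. That pairing would be the substituted carbon at substituted nitrogen path. The forecaster thought that bringing the substituted ends C9 and N2 together would cost something. The other path should relieve that cost but would invert the electronic pairing. The forecaster judged that the electronic preference would outweigh the cost and that the cost would trim the gap without reversing it. The forecaster expected that the substituted carbon at substituted nitrogen path would have the lower barrier.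

Energies next. Energies are given in electronic energy at ωB97M-V/def2-TZVP//B3LYP-D3(BJ)/def2-SVP in the gas phase and a barrier is counted from the separated molecules, unless something else is named. The blind forecast that the substituted carbon at substituted nitrogen path would have the lower barrier holds: the barrier in electronic energy above the separated molecules at ωB97M-V/def2-TZVP//B3LYP-D3(BJ)/def2-SVP in the gas phase on the substituted carbon at terminal nitrogen path, 26.6 kcal/mol, is higher than that on the substituted carbon at substituted nitrogen path, 21.4 kcal/mol. As for the size of the gap, the blind forecast of 3.5 kcal/mol for the gap by which the substituted carbon at substituted nitrogen path would lie below the other, both barriers taken in electronic energy above the separated molecules at ωB97M-V/def2-TZVP//B3LYP-D3(BJ)/def2-SVP in the gas phase, came out 1.7 kcal/mol too small, which counts as a hit.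

Now the saddle points. By bond order is meant the Wiberg bond order in the IAO basis, at B3LYP-D3(BJ)/def2-SVP. I take the path that closes N2-C9 and N3-C7. Its saddle point has 2.25 Å for N2-C9 and 2.07 Å for N3-C7 at the transition state of the substituted carbon at substituted nitrogen path. At the transition state of the substituted carbon at substituted nitrogen path, N2-C9 is less advanced than N3-C7. The other path closes N2-C7 and N3-C9. Its saddle point has 2.12 Å for N2-C7 and 2.16 Å for N3-C9 at the transition state of the substituted carbon at terminal nitrogen path. Where do the two saddle points sit along their paths? The transition state is early in both paths.

Time to state the result between the two. The substituted carbon at substituted nitrogen path is favoured over the substituted carbon at terminal nitrogen path, of the paths computed. In numbers, the barrier in electronic energy above the separated molecules at ωB97M-V/def2-TZVP//B3LYP-D3(BJ)/def2-SVP in the gas phase of the substituted carbon at substituted nitrogen path lies 5.2 kcal/mol below that of the substituted carbon at terminal nitrogen path.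

How evenly do the two new bonds form on each path? The synchronicity at the transition state of the substituted carbon at substituted nitrogen path, 0.76, is smaller than that at the transition state of the substituted carbon at terminal nitrogen path, 0.98. And how far have they come on average? The mean share of their change in bond order that the two forming bonds have made at the transition state of the substituted carbon at terminal nitrogen path, 36%, and that at the transition state of the substituted carbon at substituted nitrogen path, 34%, are about the same.

Then the products. The reaction energy in electronic energy between the separate, relaxed molecules of the two sides at ωB97M-V/def2-TZVP//B3LYP-D3(BJ)/def2-SVP in the gas phase on the substituted carbon at terminal nitrogen path, -27.3 kcal/mol, is higher than that on the substituted carbon at substituted nitrogen path, -29.2 kcal/mol.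

One check remains, at the level used for the geometries. The barrier in electronic energy above the separated molecules at B3LYP-D3(BJ)/def2-SVP in the gas phase on the substituted carbon at substituted nitrogen path, 14.4 kcal/mol, is lower than that on the substituted carbon at terminal nitrogen path, 19.8 kcal/mol.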